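The forecaster thought first of a cyclic transfer, in which the amine would give both a hydrogen and its nitrogen to the carbonyl group of the amide. The reaction is `C[N:3](C)[CH:8](C)[CH3:2].N[CH:1]=[O:4]>>C[CH:8]=[CH2:2].C[N:3](C)[CH:1](N)[OH:4]`, with the amine `CC(C)N(C)C` and the amide `NC=O` on one side, the alkene `C=CC` and `CN(C)C(N)O` on the other.

Which bonds change? N3-C1 forms and H2-O4 forms. C2-H2 breaks and C8-N3 breaks. The reacting atoms C1, O4, H2, C2, C8 and N3 form a ring of six atoms at the transition state.

How high should the barrier be? The forecaster reasoned that the carbon-nitrogen bond to be cleaved was an ordinary amine bond without activation. It reasoned that the hydrogen came from an unactivated methyl group. The forecaster judged the amide carbonyl a weak electrophile because the amino group was thought to donate into it. The climb was therefore expected to be costly.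

Where should the transition state lie? The forecaster assumed a bond balance close to even, and it reasoned that a step of this kind should have a central transition state. All four changing bonds were expected to be partly made or partly broken there. The forecaster pictured C8-N3 stretched beyond a normal single bond, and it pictured H2 roughly shared between C2 and O4.

The energies are electronic energies at B3LYP-D3/TZVP in the gas phase, each side as the set optimised it, each molecule on its own: the energies and the saddle point come from the RGD1 data set, which assigned the saddle point to this reaction with a trained classifier and reports no path followed from it at a DFT level. Ours are the bond orders (Wiberg, IAO basis) and the IAO charges, at B3LYP-D3(BJ)/def2-SVP on the set's geometries.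

What does the geometry at the saddle point look like for the nitrogen's old bond? The optimised structure has C8-N3 at 1.94 Å at the transition state, with a bond order of 0.52 for C8-N3. The forecast of 2.05 Å for C8-N3 was 0.11 Å too long, which counts as a hit.

Where does the hydrogen sit? It is found with C2-H2 at 1.39 Å and H2-O4 at 1.23 Å. On the oxygen side of that hydrogen: the forecast of 1.35 Å for H2-O4 was 0.12 Å too long, which counts as a hit.

What of the new bond to nitrogen? Here the structure shows N3-C1 at 1.62 Å, and the bond order of H2-O4 at the transition state, 0.43, is smaller than that of N3-C1, 0.75.

How far has each bond come? N3-C1 has made 78% of its change in bond order at the transition state, and C8-N3 has made 47% of its change in bond order. For the two bonds of the hydrogen, C2-H2 has made 55% of its change in bond order, and H2-O4 has made 51% of its change in bond order. The four forming and breaking bonds have made 58% of their change in bond order on average. As to the position of the saddle point, the blind forecast that the transition state would be central holds: the transition state is central.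

What are the energies? Between the two sides the calculation gives a reaction energy of 22.1 kcal/mol. At this level, that is further uphill than the nearly even bond balance the forecaster assumed. The way back has a reverse barrier above the separate products that comes to 33.7 kcal/mol. The forward climb comes out as a barrier of 55.7 kcal/mol above the separate reactants. The blind forecast of 48.0 kcal/mol for the barrier was 7.7 kcal/mol too low.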